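`[CH2:7]=[O+:2][O-:4].CO/[CH:8]=[CH:5]/C=O>>CO[C@H:8]1[CH2:7][O:2][O:4][C@@H:5]1C=O`

`[CH2:7]=[O+:2][O-:4].CC/[CH:8]=[CH:5]/C=O>>CC[C@@H:8]1[CH2:7][O:2][O:4][C@H:5]1C=O`

The two reactions shown share their class: either one, taken from left to right as drawn, is a 1,3-dipolar cycloaddition of a carbonyl oxide to an alkene.

One group is swapped on C8: a methoxy group in the methoxy member, an ethyl group in the ethyl member. Each left-hand side holds two separate molecules. One is the carbonyl oxide, a chain C7, O2, O4 with a double bond C7 to O2, a formal positive charge on O2 and a formal negative charge on O4. The other is an alkene with a double bond between C8 and C5 and a formyl group on C5. Each right-hand side is one molecule with a five-membered ring containing an oxygen-oxygen bond. Two bonds form in each reaction: C7-C8 and O4-C5. C7-O2 drops to a single bond, and C8-C5 drops to a single bond. The formal charges are gone. On both sides, the swapped group sits directly on C8, an atom whose bonds change.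

Structures are not part of the comparison: reactants and products are those of B3LYP-D3(BJ)/def2-SVP, and so are the harmonic frequencies; one definition serves both members: right-hand side less left-hand side, taken between the separate, relaxed molecules of the two sides; the reaction energies compared come from the single level B3LYP-D3(BJ)/def2-SVP, for the gas phase; which member has the lower, that is the more negative, reaction energy is said only for differences above 1.0 kcal/mol; in the zero-point-corrected energy each molecule's electronic energy is raised by the zero-point energy of its harmonic vibrations.

The methoxy member's reaction energy in electronic energy amounts to -55.3 kcal/mol, the ethyl member's to -62.2 kcal/mol: the ethyl member is lower in reaction energy by 6.9 kcal/mol.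

The reaction energies in the zero-point-corrected energy are -51.4 kcal/mol (the methoxy member) and -57.3 kcal/mol (the ethyl member); the two differ by 5.9 kcal/mol, with the ethyl member the lower.

The difference, the ethyl member's reaction energy less the methoxy member's, is what a formal exchange would cost or give: the ethyl member's reaction forwards together with the methoxy member's backwards.

As the kind of energy changes, the methoxy member's reaction energy shifts by +3.9 kcal/mol, the ethyl member's by +4.9 kcal/mol; the difference between the two changes by 1.0 kcal/mol, from -6.9 kcal/mol to -5.9 kcal/mol.

The count for this class covers 196 pairs built from 175 reactions: a reaction energy shifts by 5.2 kcal/mol in the median, a difference by 0.2 kcal/mol (sizes only); eight in ten differences change by 0.4 kcal/mol at most; a lower member can be named in electronic energy in 136 pairs: in the zero-point-corrected energy the same member is lower in 130, the other in none, and the call is too close in 6; this pair is part of that count.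

Given a further pair from this class, the difference in the zero-point-corrected energy can be put equal to the one in electronic energy, a rule that is off by 0.4 kcal/mol or less eight times out of ten; the ranking is kept in 130 of 136 ranked pairs; single reaction energies are shifted at least twice as much, 5.2 kcal/mol against 0.2 kcal/mol in the median; the counts compare one setting with the other and give no verdict on the harmonic treatment.

In this pair the difference changes by 1.0 kcal/mol, outside the rule's 0.4 kcal/mol; in electronic energy as in the zero-point-corrected energy, the lower reaction energy belongs to the ethyl member.

How often such an estimate holds was counted on some computed cases of the class; for further cases it may hold less often.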